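Bonds first, and here is the step: `[Pd:3]([Cl:2])([C@H:6](C(=O)OC)[CH2:1]c1c2ncn(C[C@@H]3Oc4ccccc4OC3)c2ncn1)<-[C:4]1N(C(C)=C(N1C)C)C>>[PdH:3]<-1(<-[C:4]2N(C)C(C)=C(N2C)C)(<-[CH:1](=[CH:6]1C(OC)=O)c1c2c(ncn1)n(cn2)C[C@H]1COc2c(O1)cccc2)[Cl:2]` As drawn, Pd3-H1 forms, and C1-H1 breaks; C1 joins Pd3 as part of the bound alkene. What happens here is the loss of a beta hydrogen from a palladium alkyl to the metal. At the start Pd3 holds a tetramethyl imidazolylidene carbene and chloride, and at the start H1 and C1 are held by Pd3 in an agostic contact, which the drawing omits. The alkyl chain on the metal carries a methyl ester on C6 and a purine ring on C1, and a ring nitrogen of the purine holds a methylene bound to a benzodioxane. OrbMol v2 (a neural network potential) provided both geometries and energies.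

The forecaster saw the kind of step, the drawing and a short note on the start, and no number, and reasoned that the hard work of opening a vacant site had already been paid for, with only a short slide of H1 from C1 onto Pd3 left to do. It judged the strong carbene donor to make the metal electron-rich enough to back-donate into the breaking bond, and it took the site opposite chloride as ready to accept a hydride. Against this it counted the ester on C6, which made the alkyl a stabilised, enolate-like carbon with a somewhat stronger bond to Pd3, and the electron-poor purine ring on C1, which made H1 less hydridic. It then weighed the alkene, conjugated with both the ester and the ring and a strong acceptor of back-donation, against the stabilising agostic contact, and settled on a product only mildly uphill. It called for a low barrier and a fairly late saddle point, with the hydride bond almost finished and the carbon-hydrogen bond well stretched.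

Okay, the calculation, and the travelling hydrogen comes first. C1-H1 is 1.21 Å in the reactant form and 1.68 Å at the saddle, and at the transition state Pd3-H1 is 1.56 Å, in the product form 1.53 Å. The forecast of 1.45 Å for C1-H1 at the saddle turned out 0.23 Å too short, and the guess for Pd3-H1 at the saddle point, 1.59 Å, proved 0.03 Å too long. Now the rest of the core around the metal. Pd3-C1 passes from 2.27 Å in the reactant form to 2.20 Å at the saddle point, and Pd3-C6 is 2.05 Å in the reactant form, 2.13 Å at the saddle and 2.20 Å in the product form. C6-C1 is 1.49 Å in the reactant form, 1.41 Å at the transition state and 1.38 Å in the product form. Pd3-Cl2 passes from 2.31 Å in the reactant form to 2.37 Å at the saddle point and to 2.42 Å in the product form, and Pd3-C4 is 2.06 Å in the reactant form, 2.03 Å at the transition state and 2.00 Å in the product form. On Pd3, C6 lies opposite C4 at the start and the former H1 opposite Cl2 at the end, and no rearranged form was calculated. The bound alkene ends with its two groups on one side of the double bond. OrbMol v2 approximates ωB97M-V/def2-TZVPD, and a small network trained at this level on like steps corrected its electronic energies. Energies next, all on one scale. Numbers mean gas-phase electronic energy, counted from the starting minimum. The step passes through a saddle point 3.7 kcal/mol above the start. One starting conformer stands behind the barrier. The guess of 6.0 kcal/mol for the barrier lay 2.3 kcal/mol too high. Counted from the start, the final form is 1.6 kcal/mol higher, and for end minus start the forecast came to 3.0 kcal/mol, 1.4 kcal/mol too high. In one direction, forward or back, the barrier is near the error of the method. Electronic energies include no zero-point energy, while a hydrogen moves in this step. The earlier and later steps of the cycle were not computed.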